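`c1cc(-c2ccoc2)[n:9][c:4]([N:3]=[N+:5]=[N-:2])c1`

Notes on the azide ring closure, two members. Both molecules are pyridines with an azide group on C4, the ring carbon next to the ring nitrogen N9. The closure joins N9 to the terminal azide nitrogen N2: N9-N2 forms and closes a new ring on the pyridine. For the 3-furyl member the labelled step is `c1cc(-c2ccoc2)[n:9][c:4]([N:3]=[N+:5]=[N-:2])c1>>c1cc(-c2ccoc2)[n:9]2[n:2][n:5][n:3][c:4]2c1`. One thing changes between the members: the group on the other ring carbon next to N9, on the far side from C4. That gives `[N-:2]=[N+:5]=[N:3][c:4]1cccc(-c2ccoc2)[n:9]1` for the 3-furyl member and `[N-:2]=[N+:5]=[N:3][c:4]1cccc(Br)[n:9]1` for the bromo member. The group sits on no atom that gains or loses a bond, but it stands right beside N9, one of the two atoms of the new bond.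

From the structures the forecaster reasoned that the availability of the lone pair on N9 would decide the barrier. It expected the bromine to pull density out of the ring and away from that lone pair. It expected the 3-furyl group to feed density into the ring and toward N9. The forecaster concluded that the 3-furyl member would have the lower barrier. It also guessed a size for the gap between the two barriers.

Barriers are counted from the reactant at its lowest located minimum; unless something else is named they are given in electronic energy, in the gas phase, at ωB97M-V/def2-TZVP//B3LYP-D3(BJ)/def2-SVP. The blind forecast that the 3-furyl member would have the lower barrier holds: the barrier in electronic energy above the reactant at its lowest located minimum at ωB97M-V/def2-TZVP//B3LYP-D3(BJ)/def2-SVP in the gas phase for the 3-furyl member, 19.5 kcal/mol, is lower than that for the bromo member, 21.7 kcal/mol. The gap itself: the blind forecast of 2.0 kcal/mol for the gap by which the 3-furyl member would lie below the other, both barriers taken in electronic energy above the reactant at its lowest located minimum at ωB97M-V/def2-TZVP//B3LYP-D3(BJ)/def2-SVP in the gas phase, came out 0.2 kcal/mol too small, which counts as a hit. Going from one member to the other in the calculation, the barrier in electronic energy above the reactant at its lowest located minimum at ωB97M-V/def2-TZVP//B3LYP-D3(BJ)/def2-SVP in the gas phase of the bromo member lies 2.2 kcal/mol above that of the 3-furyl member.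

Now a look at each member's transition state. Charges are IAO charges and bond orders are Wiberg bond orders in the IAO basis, at B3LYP-D3(BJ)/def2-SVP. The changed group stands beside N9. The bond to ask about then is N9-N2. The share of its change in bond order that N9-N2 has made at the transition state of the 3-furyl member, 36%, and that at the transition state of the bromo member, 39%, are about the same. Both saddle points also get a place on the path: the transition state is early in both members.

Charges come next, on the two atoms of the new bond. The charge on N9 at the transition state of the bromo member, -0.17 e, is more positive than that at the transition state of the 3-furyl member, -0.20 e. At the other end of that bond, the charge on N2 at the transition state of the bromo member, -0.06 e, is more positive than that at the transition state of the 3-furyl member, -0.09 e.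

Now the end of the step, the fused products `c1cc(-c2ccoc2)n2nnnc2c1` and `Brc1cccc2nnnn12`. The reaction energy in electronic energy between the separate, relaxed molecules of the two sides at ωB97M-V/def2-TZVP//B3LYP-D3(BJ)/def2-SVP in the gas phase for the bromo member, 0.7 kcal/mol, is higher than that for the 3-furyl member, -4.7 kcal/mol.

Last, the two barriers once more, now from the method behind the geometries: the barrier in electronic energy above the reactant at its lowest located minimum at B3LYP-D3(BJ)/def2-SVP in the gas phase for the 3-furyl member, 19.6 kcal/mol, is lower than that for the bromo member, 22.7 kcal/mol.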